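Let us put the reaction on the board: `n1(c2[n:8]ccc(c2nn1)N)[C@H]1CO[C@@H](C1)CO.c1c([CH2:3][Br:6])ccc(F)c1>>c1([CH2:3][n+:8]2ccc(c3c2n([C@H]2CO[C@H](CO)C2)nn3)N)ccc(F)cc1.[Br-:6]`. In the substrate, N8 is a nitrogen of the six-membered ring. One of its neighbours carries a hydrogen. The other is a fusion carbon shared with a five-membered ring of three nitrogens and two carbons, and one of those nitrogens bears an oxygen-containing five-membered ring with a hydroxymethyl group. The carbon para to N8 bears the amino group. In the fluorobenzyl bromide, C3 is a methylene carbon that carries Br6 and a phenyl ring, with fluorine para to C3 on that ring. Between the two sides, N8-C3 forms and C3-Br6 breaks. In the product, N8 carries a formal positive charge and Br6 is bromide.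

As drawn, the step is a displacement of halide from an alkyl halide by a pyridine-type ring nitrogen.

How high is the saddle point? In which kind of energy do we quote it, and where do we put the zero?

For now, gas-phase electronic energy is meant, counted from the separated molecules, save where noted. Energies and structures are those of OrbMol v2, a neural network potential.

On that footing, the saddle point carries a 22.8 kcal/mol barrier in electronic energy above the isolated molecules. A single starting conformer lies behind the barrier.

Now we change the kind of energy, going from the bare electronic energy to free energy. In the treatment of low modes after Grimme, the entropy of each vibration lies between that of a harmonic oscillator and that of a free rotor, and the softer the vibration, the closer it lies to the rotor, while zero-point energy and enthalpy stay harmonic. The barrier counted from the separate molecules goes up by 14.7 kcal/mol once free energy (1 atm, 298 K, low modes after Grimme) is used instead of electronic energy. The saddle point then carries a 37.5 kcal/mol barrier in free energy above the separated molecules.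

What about the zero? The two reactants can also be taken as partners held together in one minimum. Back in electronic energy, this second zero gives a 28.5 kcal/mol barrier in electronic energy above the complex of both partners. From the complex of the two partners the electronic barrier is 5.7 kcal/mol higher than from the isolated molecules. In free energy, the same zero gives a 30.2 kcal/mol barrier in free energy above the complex of the two partners. The potential imitates ωB97M-V with def2-TZVPD.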